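`[CH2:6]=[NH+:1][CH2-:3].CC(C)/[CH:4]=[CH:9]/C`

Start with the ring of five reacting atoms at the saddle point; going round it, you meet C6, N1, C3, C4 and C9. You can trace them in the reaction as drawn: `[CH2:6]=[NH+:1][CH2-:3].CC(C)/[CH:4]=[CH:9]/C>>CC(C)[C@H:4]1[CH2:3][NH:1][CH2:6][C@@H:9]1C`. As drawn, from left to right, this step is a 1,3-dipolar cycloaddition of an azomethine ylide to an alkene.

What do you see on the left? C6 carries a double bond to N1, and N1 is bonded to C3. N1 bears the formal positive charge and C3 the formal negative one. The other molecule has its double bond between C4 and C9, with an isopropyl group on C4 and a methyl group on C9. And on the right? C6-C9 is a new bond and C3-C4 is a new bond. C6-N1 drops to a single bond, and C9-C4 drops to a single bond. The product has a ring of four carbons and one nitrogen, with no formal charge left. The saddle point of this path is the endo one, with the methyl group on the alkene as the reference.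

Where were these structures found? The saddle point and the minima on both sides were optimised at B3LYP-D3(BJ)/def2-SVP, and every other level you meet here is a single point on those geometries. Two questions are open for you now. What size and sign has the shift at each other level? And how high is the barrier at each one?

The setting, unless another is named: electronic energy, B3LYP-D3(BJ)/def2-SVP, the gas phase, with a barrier measured from the separated molecules.

Take the shifts, level by level. From B3LYP-D3(BJ)/def2-SVP to PBE0-D3(BJ)/def2-SVP//B3LYP-D3(BJ)/def2-SVP the barrier, counted from the separated molecules, moves by 0.8 kcal/mol: the two values count as about the same; both barriers are in electronic energy in the gas phase. The third level has another basis set as well. From B3LYP-D3(BJ)/def2-SVP to ωB97M-V/def2-TZVP//B3LYP-D3(BJ)/def2-SVP the barrier, counted from the separated molecules, rises by 2.2 kcal/mol; both barriers are in electronic energy in the gas phase.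

With the shifts in hand, ask for the barriers themselves. The barrier in electronic energy above the separated molecules in the gas phase, always with the saddle point and the minima on both sides as optimised at B3LYP-D3(BJ)/def2-SVP, comes to 0.9 kcal/mol at B3LYP-D3(BJ)/def2-SVP, 0.1 kcal/mol at PBE0-D3(BJ)/def2-SVP and 3.1 kcal/mol at ωB97M-V/def2-TZVP.

Now look at the zero of that count. Is there another place to start? Starting at that point, you have a barrier of 5.4 kcal/mol above the complex of the two partners, in electronic energy at B3LYP-D3(BJ)/def2-SVP in the gas phase. Beside it stands a barrier of 4.2 kcal/mol above the complex of the two partners, in electronic energy at PBE0-D3(BJ)/def2-SVP//B3LYP-D3(BJ)/def2-SVP in the gas phase. How do the two zeros relate at the geometry's own level? Counted from the complex of the two partners the barrier in electronic energy at B3LYP-D3(BJ)/def2-SVP in the gas phase is 4.5 kcal/mol higher than counted from the separated molecules. Keep basis-set superposition in mind: with a double-zeta basis, partners that sit close use each other's basis functions, so the complex and the saddle point both come out a few kcal/mol too low relative to the separated molecules.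

Finally, take the two ends of the step, the product against the two starting molecules, in the same order of levels. You begin with a reaction energy that comes to -64.9 kcal/mol between the separate, relaxed molecules of the two sides, in electronic energy at B3LYP-D3(BJ)/def2-SVP in the gas phase. Next comes a reaction energy that comes to -74.6 kcal/mol between the separate, relaxed molecules of the two sides, in electronic energy at PBE0-D3(BJ)/def2-SVP//B3LYP-D3(BJ)/def2-SVP in the gas phase. The third entry is a reaction energy that comes to -72.1 kcal/mol between the separate, relaxed molecules of the two sides, in electronic energy at ωB97M-V/def2-TZVP//B3LYP-D3(BJ)/def2-SVP in the gas phase.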